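We start at the board with what the drawing gives us, and the whole change is `CC(C)(C)/[CH:9]=[CH:5]/[CH2:6][N+:2](C)(C)[O-:1]>>CC(C)(C)[C@H:9]([CH:5]=[CH2:6])[O:1][N:2](C)C`. On the left, C9 carries the tert-butyl group and one hydrogen, and a double bond joins it to C5. Next to C5 stands the methylene carbon C6, which is bonded to N2. That nitrogen carries two methyl groups and the oxygen O1, with a formal positive charge on N2 and a formal negative charge on O1.

Now we look across the arrow. On the right, O1 is bonded to C9, so the carbon with the tert-butyl group now carries the oxygen. The oxygen stays on N2, and N2 keeps its two methyl groups. C6 has become a methylene end, and the formal charges are gone from the drawing.

Let us write the changes down. C9-O1 forms. C6-N2 breaks. C5-C6 rises to a double bond, and C9-C5 drops to a single bond. In the reactant the chain from O1 runs through N2, C6 and C5 to C9, so the new bond joins the two ends of that chain, and the bond that breaks lies inside it. The hydrogens stay where they are: C9 and C5 carry one each, and C6 carries two.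

Three things are open for us. How high is the barrier? Where on the path does the transition state lie? And do C9-O1 and C6-N2 change together, or one after the other?

We need our conventions on the board for that: barriers are counted from the minimum at the reactant end of the path; unless something else is named they are given in electronic energy, in the gas phase, at B3LYP-D3(BJ)/def2-SVP. Likewise, the charges are IAO charges and the bond orders are of Wiberg's kind, in the IAO basis.

Now we walk along the path from the reactant end. We stop on the way and look at the gap between C9 and O1 and at the bond between C6 and N2: at 51% of the stretch of the path in which the bonds change the electronic energy at B3LYP-D3(BJ)/def2-SVP in the gas phase is 8.6 kcal/mol above the minimum at the reactant end of the path, with C9-O1 at 2.25 Å (bond order 0.25), C6-N2 at 2.06 Å (0.41).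

How high does the path go? The calculation gives a barrier of 8.7 kcal/mol in electronic energy above the minimum at the reactant end of the path at B3LYP-D3(BJ)/def2-SVP in the gas phase. Right beside it we write a barrier of 19.0 kcal/mol in electronic energy above the minimum at the reactant end of the path at ωB97M-V/def2-TZVP//B3LYP-D3(BJ)/def2-SVP in the gas phase.

Where does that summit stand on the path? The transition state comes at 54% of the stretch of the path in which the bonds change, and judged by how far the bond changes have come, the transition state is central.

That leaves the two bonds and their sequence. Along the path C6-N2 changes before C9-O1. We can give each of the two its own place on the path. C6-N2 reaches half of its change at 49% of the stretch of the path in which the bonds change, and C9-O1 reaches half of its change at 70% of that stretch.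

We walk on towards the product end of the stretch and look at the same two bonds once more. At 99% of the stretch of the path in which the bonds change the electronic energy at B3LYP-D3(BJ)/def2-SVP in the gas phase is 5.4 kcal/mol below the minimum at the reactant end of the path, with C9-O1 at 1.50 Å (bond order 0.87), C6-N2 at 2.62 Å (0.03).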